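The two partners are `C[C:7]#[N:2]` and `N#[C:1][NH:3]O`. In the first, C7 carries a methyl group and is joined by a triple bond to N2. In the second, N3 carries a hydrogen and a hydroxyl group and is bonded to C1, the carbon of a cyano group. The product is `C/C(=N/C#N)NO`.

Which bonds must change can be read from the drawings. N3-C7 forms and N2-C1 forms, while N3-C1 breaks. The hydroxylamino group thus moves from C1 to C7, and N2 takes its place on C1. The four reacting atoms C7, N2, C1 and N3 make up a ring of four atoms at the transition state.

How costly would such an exchange be? The forecaster reasoned that the nitrile pi system is strong and that a four-membered arrangement forces poor orbital alignment. It thought that the methyl group on C7 donates only weakly and would give no help. A costly climb was therefore expected.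

What sequence would one anticipate from the structures? The forecaster judged N3, with its lone pair, to be the best nucleophile present and C7 the atom that could accept it. It reasoned that the bond from N3 to C1 is strengthened by conjugation and would not lengthen until C1 had found a new partner in N2. The bond N3-C7 was therefore expected to change before N3-C1. The forecaster pictured a path in two stages within a single barrier, with ring closure expected to come ahead of cleavage of the old bond. It inferred that the transition state should be late, since the breaking bond was expected to trail.

Two conventions are needed for what comes next. For the energies, the level is B3LYP-D3(BJ)/def2-SVP in the gas phase and the energies are given in electronic energy, unless something else is named; a barrier is counted from the complex of the two partners. For the bonds, bond orders are Wiberg bond orders in the IAO basis.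

Where do the four ring atoms stand at the top of the path? In the calculation, at 31% of the stretch of the path in which the bonds change the electronic energy at B3LYP-D3(BJ)/def2-SVP in the gas phase is 63.3 kcal/mol above the complex of the two partners, with N3-C7 at 1.76 Å (bond order 0.55), N2-C1 at 1.81 Å (0.48), N3-C1 at 1.49 Å (0.86). On the location of the saddle point, the blind forecast that the transition state would be late does not hold: judged by how far the bond changes have come, the transition state is early.

How high is the climb? The saddle point corresponds to a barrier of 63.3 kcal/mol in electronic energy above the complex of the two partners at B3LYP-D3(BJ)/def2-SVP in the gas phase. Single-point energies on the same geometries yield a barrier of 65.4 kcal/mol in electronic energy above the complex of the two partners at ωB97M-V/def2-TZVP//B3LYP-D3(BJ)/def2-SVP in the gas phase. The blind forecast of 45.0 kcal/mol for the barrier in electronic energy above the complex of the two partners at B3LYP-D3(BJ)/def2-SVP in the gas phase came out 18.3 kcal/mol too low.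

Do the bonds change one after the other? Concerning the sequence, the blind forecast that N3-C7 would change before N3-C1 along the path has the numbers leaning for it: they put N3-C7 ahead at the saddle point, though not by enough on every measure for a firm call. As to the form of the path, the forecast that the path would run in two stages does not hold: the path runs in one stage.

What remains to look at is the product end, where the old link between N3 and C1 and the two new links can be inspected once more: at 99% of the stretch of the path in which the bonds change the electronic energy at B3LYP-D3(BJ)/def2-SVP in the gas phase is 5.5 kcal/mol below the complex of the two partners, with N3-C7 at 1.41 Å (bond order 1.08), N2-C1 at 1.34 Å (1.21), N3-C1 at 2.54 Å (0.01).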